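Every bond stays in place on both sides of this step, and every atom keeps its partners. Here is the molecule: `Cc1cc(C)[c:1]([N:4]([C:3](=[O:2])[c:7]2ccccc2)[CH2:6]CN2CCC(OCC(=O)O)CC2)[cH:5]c1`. I find the moving part at C3-N4. C3 carries O2 and a phenyl ring through C7. N4 carries a dimethylphenyl ring through C1 and an ethyl chain through C6, and that chain ends in a piperidine ring with an acetic acid arm on oxygen. No bond forms or breaks: this is a turn about the carbon-nitrogen bond in an N-aryl amide. I ask one thing of the structure: which group sits beside O2? The side of O2 is held by C6 in the first minimum and by C1 in the second minimum. Geometries and energies stem from OrbMol v2, a neural network potential.

The forecaster had the structures, the kind of step and a remark on the starting form, and no number. It took the start for the familiar form of such anilides, with the two rings face to face and splayed. It placed the end uphill, as the pi cloud of the aryl ring repelled the carbonyl lone pairs and the chain ran into the ortho hydrogens of the benzoyl ring, though the ortho methyl softened that penalty a little by holding the ring upright. It traced the barrier to breaking the donation of the nitrogen lone pair into the carbonyl, a donation it judged weaker than in a simple alkyl amide, as the aryl ring competed for that pair and the benzoyl ring cross-conjugated with the carbonyl. It reasoned that crowding in the ground form brought the barrier down further, while the gas phase offered no polar surroundings to steady the start. At the saddle it pictured the nitrogen pyramidalising and the C3-N4 bond stretching as its partial double bond gave way.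

Now I open the calculation and take the energies first. Barriers count from the starting form, in gas-phase electronic energy. I follow the path out of the first minimum and land on a saddle point 16.6 kcal/mol above the start. The barrier comes from one initial conformer. I set that beside the forecast. The guess for the barrier, 15.0 kcal/mol, proved 1.6 kcal/mol too low. Then I look at the far end of the path. The end lies 4.0 kcal/mol above the start. On end minus start the forecaster gave 2.3 kcal/mol, which is 1.7 kcal/mol too low. From the top I read off a barrier of 12.6 kcal/mol for the way back.

Next I check the moving bond itself. At the transition state C3-N4 measures 1.43 Å; it is 1.37 Å in the first minimum and 1.37 Å in the second minimum. For the axis at the transition state the forecast came to 1.44 Å, 0.01 Å too long. Then I track the turn, one torsion at a time. The dihedral angle O2-C3-N4-C6 passes from about 0° through 73° at the saddle point to about 165°. The torsion O2-C3-N4-C1 reads -63° at the saddle point, against about -160° in the first minimum and about 0° in the second minimum. I picture the top of the path from the edge of the carbonyl. At the transition state both groups on N4 lean toward O2, one on each face of the carbonyl plane. Now I turn to the shape at the centre of the amide. The total of the bond angles around N4 reads about 345° at the transition state, against 357° in the first minimum and 358° in the second minimum. I keep my scope honest here. Only one of the two ways over the top was calculated. I still have the outer atoms to go through. The group joined through C3-C7 turns as well. In the first minimum C3-C7 is 1.50 Å, at the transition state 1.49 Å, in the second minimum 1.51 Å. C3-O2 is 1.22 Å in the first minimum, 1.21 Å in the transition structure and 1.22 Å in the second minimum. The ring on nitrogen gets its own check. The departure from flat about C1-N4 runs from about 75° in the first minimum to about 70° at the saddle and to about 80° in the second minimum. Last, I remind myself where these numbers come from. OrbMol v2 aims to copy ωB97M-V with def2-TZVPD.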